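I start with the drawing: `[H]/N=[CH:9]\[C:2](N)=[CH:4]/[NH2:7]>>N[C:2]#[CH:4].[H]/N=[CH:9]\[NH2:7]`. C2 carries an amino group and is double-bonded to C4. C4 carries the amino group of N7 and one hydrogen. C2 is also bonded to C9, and C9 is the carbon of an imine group, with one hydrogen of its own. So the reactant has two amino groups and one imine group on a chain of three carbons.

Which bonds must change? I read the products. In `[CH:4]#[C:2]N`, C2 keeps its amino group, and C2 and C4 are joined by a triple bond. In `[H]/N=[CH:9]\[NH2:7]`, C9 keeps its imine group and now carries N7 as an amino group. So C2-C9 breaks and N7-C4 breaks. N7-C9 forms in the same step. That makes one new bond and two lost bonds. I see a closed path through these bonds: C2 to C4, C4 to N7, N7 to C9, C9 back to C2. In the calculation the reacting atoms form a ring of four atoms at the saddle point.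

Now the geometries. The saddle point and the minima on both sides were optimised at B3LYP-D3(BJ)/def2-SVP. Every other level here is a single point on those geometries. Two questions are open. How high is the barrier of this step? How far does that number differ from level to level?

What follows is electronic energy at B3LYP-D3(BJ)/def2-SVP in the gas phase wherever nothing else is named, with each barrier counted from the minimum at the reactant end of the path. For this step the calculation gives a barrier in electronic energy above the minimum at the reactant end of the path at B3LYP-D3(BJ)/def2-SVP in the gas phase that comes to 88.1 kcal/mol. Next on my list is a single point, with a barrier in electronic energy above the minimum at the reactant end of the path at B3LYP/def2-SVP//B3LYP-D3(BJ)/def2-SVP in the gas phase that comes to 88.5 kcal/mol. Another single point brings a barrier in electronic energy above the minimum at the reactant end of the path at M06-2X/def2-TZVP//B3LYP-D3(BJ)/def2-SVP in the gas phase that comes to 90.0 kcal/mol. The remaining one yields a barrier in electronic energy above the minimum at the reactant end of the path at ωB97M-V/def2-TZVP//B3LYP-D3(BJ)/def2-SVP in the gas phase that comes to 89.2 kcal/mol.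

What about the two ends of the path? I keep the same order of levels. I write down a reaction energy of 29.6 kcal/mol in electronic energy between the minima at the two ends of the path at B3LYP-D3(BJ)/def2-SVP in the gas phase. Then I write down a reaction energy of 27.6 kcal/mol in electronic energy between the minima at the two ends of the path at B3LYP/def2-SVP//B3LYP-D3(BJ)/def2-SVP in the gas phase. Then comes a reaction energy of 27.1 kcal/mol in electronic energy between the minima at the two ends of the path at M06-2X/def2-TZVP//B3LYP-D3(BJ)/def2-SVP in the gas phase. I close this list with a reaction energy of 28.0 kcal/mol in electronic energy between the minima at the two ends of the path at ωB97M-V/def2-TZVP//B3LYP-D3(BJ)/def2-SVP in the gas phase.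

Now I return to the barrier and ask how far each single point stands from the level of the geometry. I take them in the same order. Set against B3LYP-D3(BJ)/def2-SVP, B3LYP/def2-SVP//B3LYP-D3(BJ)/def2-SVP moves the barrier, counted from the minimum at the reactant end of the path, by 0.4 kcal/mol, which counts as about the same, both in electronic energy in the gas phase. I go on to the next name on my list. Set against B3LYP-D3(BJ)/def2-SVP, M06-2X/def2-TZVP//B3LYP-D3(BJ)/def2-SVP raises the barrier, counted from the minimum at the reactant end of the path, by 1.9 kcal/mol, both in electronic energy in the gas phase.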